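What can be said about the barrier of a fragmentation before anything is computed for the molecule itself? The starting point is the drawing. The reactant `N[NH:2][NH:3][CH2:8][CH2:6]O` is an open chain: three nitrogen atoms in a row, then the two carbon atoms C8 and C6, then an oxygen atom at the end. The products are `N/[N:2]=[NH+:3]/[CH2-:8]` and `O[CH3:6]`. Reading one side against the other gives the bonds that change. C6-C8 breaks, and the chain falls into two fragments. N2-H2 breaks, and C6-H2 forms, so the hydrogen atom H2 moves from N2 to C6 and leaves with the oxygen-bearing fragment. In the nitrogen fragment N2-N3 rises to a double bond, N3 carries a formal positive charge and C8 a formal negative one. The reacting atoms N2, N3, C8, C6 and H2 form a ring of five atoms at the transition state. What places this reaction beside others?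

The class is defined by the bonds that form, break and change their bond order (C6-H2 forms, C6-C8 and N2-H2 break, and C8-N3 and N2-N3 change their bond order), by one reactant molecule and by the RGD1 data set, computed anew at B3LYP-D3(BJ)/def2-SVP; nothing else is shared by rule. The numbers of the class are counted over 30 of the reactions of this class from the RGD1 data set that we have computed anew, each with a path of our own that joins its two ends.

How closely does such a collection predict one of its own? Tested on itself, the card shows a mean absolute error of 8.5 kcal/mol for the card's own estimate of the barrier in electronic energy (the median of the other members), each member left out in turn. In the same test, for 13% of the members the left-out estimate lies within two kcal/mol of the calculated barrier. For what comes next, energies are given in electronic energy at ωB97M-V/def2-TZVP//B3LYP-D3(BJ)/def2-SVP in the gas phase, unless something else is named, and a barrier is counted from the minimum at the reactant end of the path. The anchor is a median barrier of the class of 74.1 kcal/mol in electronic energy above the minimum at the reactant end of the path. Toward the bottom of the distribution stands a 10th-percentile barrier of the class of 63.9 kcal/mol. The energy balance of the collection is described by a median reaction energy of the class of 33.6 kcal/mol in electronic energy.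

How high does the card place the present case? Here the class card's estimate of 74.3 kcal/mol for the barrier in electronic energy above the minimum at the reactant end of the path at ωB97M-V/def2-TZVP//B3LYP-D3(BJ)/def2-SVP in the gas phase, made without this reaction, came out 3.8 kcal/mol too high. The calculation on the molecule itself yields a barrier of 70.5 kcal/mol in electronic energy above the minimum at the reactant end of the path at ωB97M-V/def2-TZVP//B3LYP-D3(BJ)/def2-SVP in the gas phase. Between the ends of the path it finds a reaction energy of 26.6 kcal/mol in electronic energy between the minima at the two ends of the path at ωB97M-V/def2-TZVP//B3LYP-D3(BJ)/def2-SVP in the gas phase.

The same procedure can be applied to the geometry of the saddle point. Where does the migrating hydrogen atom stand in the collection? The spread is marked by a 10th-percentile N2-H2 length of 1.21 Å at the transition states of the class and a 90th-percentile N2-H2 length of 1.40 Å. For the bond from nitrogen to hydrogen in this reaction, the class card's estimate of 1.27 Å for N2-H2 at the transition state, made without this reaction, came out 0.08 Å too long. For the new bond to carbon, the class card's estimate of 1.44 Å for C6-H2 at the transition state, made without this reaction, came out 0.11 Å too short. For the bond between the two carbon atoms, the class card's estimate of 2.46 Å for C6-C8 at the transition state, made without this reaction, came out 0.06 Å too long. The optimised saddle point has lengths of 1.55 Å for C6-H2 and 2.40 Å for C6-C8 and 1.19 Å for N2-H2 at the transition state. How far have the three bonds changed at that point? To judge this, by bond order is meant the Wiberg bond order in the IAO basis, at B3LYP-D3(BJ)/def2-SVP. On that scale, at the transition state, C6-C8 is further along than C6-H2. Likewise, at the transition state, N2-H2 is less advanced than C6-C8. As to its place along the path, this is a central transition state.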